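The five-membered ring of `Cl[c:4]1[cH:6][cH:7][cH:5]o1` carries a chlorine atom on C4, which is bonded to the ring oxygen, while C5 on the other side of that oxygen bears only hydrogen. In `O=C1[CH:9]=[CH:2]C(=O)C(Cl)=C1` the reacting atoms C2 and C9 are joined by a double bond, each bears one hydrogen, and each sits next to a carbonyl carbon; the second chlorine stands on the other double bond of the six-membered ring. The drawn product `O=C1C=C(Cl)C(=O)[C@@H:2]2[C@H:9]1[C@@H:5]1[CH:7]=[CH:6][C@@:4]2(Cl)O1` requires that C4-C2 forms and that C5-C9 forms. C4-C6 drops to a single bond, C7-C5 drops to a single bond and C2-C9 drops to a single bond, whereas C6-C7 rises to a double bond. At the endo transition state the reacting atoms form a ring of six atoms.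

The forecaster reasoned that the chlorinated ring should be a reluctant four-carbon partner, because its cyclic stabilisation would have to be given up and because the chlorine on C4 was thought to pull electron density from it. The forecaster argued that the two carbonyl groups and the distant chlorine would draw density from C2 and C9 and should bring the frontier orbitals of the two molecules closer. Weighing one against the other, it expected a barrier in the middle range of such ring closures. For the reaction energy the forecaster reasoned that trading two pi bonds for two sigma bonds would release energy, and that the loss of the ring's stabilisation and the new oxygen bridge should take back a share of it.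

For every energy that follows, the level is ωB97M-V/def2-TZVP//B3LYP-D3(BJ)/def2-SVP in the gas phase and the energies are given in electronic energy, unless something else is named; a barrier is counted from the separated molecules. The saddle point then stands at a barrier of 13.6 kcal/mol in electronic energy above the separated molecules at ωB97M-V/def2-TZVP//B3LYP-D3(BJ)/def2-SVP in the gas phase. Concerning this height, the blind forecast of 16.5 kcal/mol for the barrier in electronic energy above the separated molecules at ωB97M-V/def2-TZVP//B3LYP-D3(BJ)/def2-SVP in the gas phase lies 2.9 kcal/mol over the calculated value. The product side lies at a reaction energy of -13.6 kcal/mol in electronic energy between the separate, relaxed molecules of the two sides at ωB97M-V/def2-TZVP//B3LYP-D3(BJ)/def2-SVP in the gas phase. The blind forecast of -13.0 kcal/mol for the reaction energy in electronic energy between the separate, relaxed molecules of the two sides at ωB97M-V/def2-TZVP//B3LYP-D3(BJ)/def2-SVP in the gas phase lies 0.6 kcal/mol over the calculated value and counts as a hit.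

The same saddle point can be quoted in other kinds of energy. Zero-point energy is the vibrational energy that a molecule keeps even in its lowest vibrational state. With it included, going from electronic energy to electronic energy with zero-point energy at B3LYP-D3(BJ)/def2-SVP in the gas phase moves the barrier, counted from the separated molecules, by 0.9 kcal/mol, which counts as about the same. One kind further, going from electronic energy to enthalpy at B3LYP-D3(BJ)/def2-SVP in the gas phase moves the barrier, counted from the separated molecules, by 0.4 kcal/mol, which counts as about the same. The next kind behaves differently: going from electronic energy to free energy (harmonic, 1 atm) at B3LYP-D3(BJ)/def2-SVP in the gas phase raises the barrier, counted from the separated molecules, by 14.5 kcal/mol. This yields a barrier of 28.1 kcal/mol in free energy (harmonic, 1 atm) above the separated molecules at ωB97M-V/def2-TZVP//B3LYP-D3(BJ)/def2-SVP in the gas phase. Treating the low modes after Grimme leads to a barrier of 28.8 kcal/mol in free energy (low modes after Grimme, 1 atm) above the separated molecules at ωB97M-V/def2-TZVP//B3LYP-D3(BJ)/def2-SVP in the gas phase. With the standard state changed as well, the calculation arrives at a barrier of 26.9 kcal/mol in free energy (low modes after Grimme, 1 M) above the separated molecules at ωB97M-V/def2-TZVP//B3LYP-D3(BJ)/def2-SVP in the gas phase.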